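A: The forecaster saw the drawn reaction, `C[C:7](O[C:3](C)(O)[CH2:6][CH3:5])=[CH2:4]>>C[C:7]1([CH3:4])O[C:3]1(C)O.[CH2:5]=[CH2:6]`, the list of bonds that change, the level and the medium. It saw no energy, no distance and no bond order.

B: What do the drawings alone tell us?

A: The reactant `[CH2:4]=[C:7](C)O[C:3](C)(O)[CH2:6][CH3:5]` carries an ethyl group on C3, made of C6 and C5, and an oxygen atom links C3 to C7. C7 has a double bond to C4. Between reactant and products, C5-H5 breaks and C4-H5 forms. C3-C6 breaks and C3-C7 forms. C6-C5 rises to a double bond, and C7-C4 drops to a single bond. The products are `C[C:7]1([CH3:4])O[C:3]1(C)O`, a ring of three atoms made of C3, C7 and the oxygen, and `C=C`.

B: And the reacting atoms?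

A: H5, C5, C6, C3, C7 and C4 form a ring of six atoms at the transition state.

B: How did the forecaster reason toward a barrier?

A: The forecaster reasoned that the new bond would have to close across a single oxygen bridge. It expected the angle at that oxygen to be bent sharply while the ethyl fragment would be only partly released. The forecaster argued that a small ring would be costly to build and, mistakenly, that a carbon-carbon sigma bond would be traded for a pi bond; in fact the step leaves the numbers of sigma and pi bonds unchanged. The step should therefore take up energy, in the forecaster's view, and the barrier should be high.

B: And the look of the transition state?

A: The forecaster thought that an energy-consuming step should have a transition state like its products. It expected the bond to the departing ethyl carbon to be much elongated. It expected the ring-closing bond to be far advanced.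

B: Then the geometry. What stands at the saddle point?

A: For the two carbon-carbon bonds the calculation gives a C3-C6 distance of 2.27 Å at the transition state and a C3-C7 distance of 1.85 Å. For the hydrogen it gives a C5-H5 distance of 1.33 Å and a C4-H5 distance of 1.45 Å.

B: Lengths are one thing. How far has each bond changed?

A: A word on the scheme: the bond orders are of Wiberg's kind, in the IAO basis and the charges are IAO charges, at B3LYP-D3(BJ)/def2-SVP on the data set's geometries. The calculation gives C3-C6 with a bond order of 0.38 at the transition state and C3-C7 with a bond order of 0.46. On the shares: C3-C6 has made 61% of its change in bond order, and C3-C7 has made 50% of its change in bond order.

B: And the hydrogen transfer?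

A: On its two bonds: at the transition state, C5-H5 and C4-H5 are about equally far along. Over the whole set, on average the four forming and breaking bonds stand at 50% of their change in bond order at the transition state.

B: Where does the charge sit?

A: The calculation puts 0.35 e on C3 and -0.40 e on C4.

B: Now the energies. What is the convention?

A: For the energies, what follows is electronic energy at B3LYP-D3/TZVP in the gas phase wherever nothing else is named, with each barrier counted from the reactant as the data set optimised it on its own. Bond orders and charges are ours, at B3LYP-D3(BJ)/def2-SVP on the geometries of the RGD1 data set; the energies are that set's own, at B3LYP-D3/TZVP; the set assigned the saddle point to this reaction with a trained classifier, and it reports no path followed from it at a DFT level.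

B: How high is the saddle point?

A: The calculation gives a barrier of 92.2 kcal/mol in electronic energy at B3LYP-D3/TZVP in the gas phase (above the reactant as the data set optimised it on its own).

B: And the two sides against each other?

A: The calculation gives a reaction energy in electronic energy at B3LYP-D3/TZVP in the gas phase (between the molecules of the two sides, each as the data set optimised it on its own) that comes to 29.7 kcal/mol. For the way back it gives a reverse barrier of 62.4 kcal/mol in electronic energy at B3LYP-D3/TZVP in the gas phase (above the separate products, each as the data set optimised it on its own).

B: Item by item, then. The barrier?

A: On the barrier: the blind forecast of 64.0 kcal/mol for the barrier in electronic energy at B3LYP-D3/TZVP in the gas phase (above the reactant as the data set optimised it on its own) was 28.2 kcal/mol too low.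

B: The position of the transition state?

A: On that: the blind forecast that the transition state would be late does not hold: this is a central transition state.

B: The ring-closing bond?

A: On its length: the blind forecast of 2.00 Å for C3-C7 at the transition state was 0.15 Å too long, which counts as a hit.

B: And the bond to the ethyl group?

A: On its length: the forecast of 2.15 Å for C3-C6 was 0.12 Å too short, which counts as a hit.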